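`[H]/N=C(/C)N[CH:3]([OH:2])[CH2:6]C`

Three groups meet on C3 as drawn: the hydroxyl group of O2, the ethyl group through its methylene carbon C6, and the nitrogen of an amidine group. C3 also carries one hydrogen. H2 sits on O2, and C6 stands on the other side of C3. The step under discussion is `[H]/N=C(/C)N[CH:3]([OH:2])[CH2:6]C>>[H]/N=C(/C)N[CH:3]=[O:2].C[CH3:6]`. Comparing the two sides, C6-H2 forms, O2-H2 breaks, C3-C6 breaks, and C3-O2 rises to a double bond. The ethyl group leaves as ethane, and C3 keeps the amidine nitrogen and its one hydrogen in the other product. The reacting atoms C3, O2, H2 and C6 form a ring of four atoms at the transition state.

The forecaster reasoned that such a four-centred transition state would rank among the costliest unimolecular steps of closed-shell molecules. It reasoned that the amidine nitrogen should ease the climb somewhat relative to a simple alcohol, but it thought the basic cost would remain. The forecaster inferred a figure for the barrier from that balance. The forecaster argued that C6 would need carbanion-like character to accept H2, and that this character would arise as C3-C6 lengthened. C3-C6 was therefore expected to change before C6-H2. The forecaster judged that all three changes would be coupled in a single saddle with no intermediate. The forecaster expected a central transition state, since it thought the overall energy change would be moderately downhill.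

Two conventions apply from here on: barriers are counted from the minimum at the reactant end of the path; unless something else is named they are given in electronic energy, in the gas phase, at B3LYP-D3(BJ)/def2-SVP, and by bond order is meant the Wiberg bond order in the IAO basis.

How many stages does the path have? The blind forecast that the path would run in one stage holds: the path has a single stage. Where does the transition state lie? The transition state comes at 51% of the stretch of the path in which the bonds change. The atoms to look at there are H2, O2, C6 and C3: at 51% of the stretch of the path in which the bonds change the electronic energy at B3LYP-D3(BJ)/def2-SVP in the gas phase is 75.8 kcal/mol above the minimum at the reactant end of the path, with C6-H2 at 1.46 Å (bond order 0.30), O2-H2 at 1.24 Å (0.36), C3-C6 at 2.13 Å (0.37). The blind forecast that the transition state would be central holds: judged by how far the bond changes have come at the transition state, 51% on average (under 40% early, over 60% late), the transition state is central; the per cent of the stretch says where it lies on the way, which is another measure.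

The calculation assigns the step a barrier in electronic energy above the minimum at the reactant end of the path at ωB97M-V/def2-TZVP//B3LYP-D3(BJ)/def2-SVP in the gas phase that comes to 79.5 kcal/mol. Beside it stands a barrier in electronic energy above the minimum at the reactant end of the path at B3LYP-D3(BJ)/def2-SVP in the gas phase that comes to 75.8 kcal/mol. The blind forecast of 75.0 kcal/mol for the barrier in electronic energy above the minimum at the reactant end of the path at B3LYP-D3(BJ)/def2-SVP in the gas phase lies 0.8 kcal/mol under the calculated value and counts as a hit.

In what sequence do the bonds change? C3-C6 reaches half of its change at 46% of the stretch of the path in which the bonds change, O2-H2 reaches half of its change at 49% of that stretch and C6-H2 reaches half of its change at 58% of that stretch. C3-C6 is further along than C6-H2 at the transition state. The blind forecast that C3-C6 would change before C6-H2 along the path has the numbers leaning in its favour: they put C3-C6 ahead, though not by enough on every measure for a firm call.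

Next on the path, C6 and H2 are the pair to inspect, with O2 and C3 beside them: at 94% of the stretch of the path in which the bonds change the electronic energy at B3LYP-D3(BJ)/def2-SVP in the gas phase is 29.0 kcal/mol above the minimum at the reactant end of the path, with C6-H2 at 1.05 Å (bond order 0.86), O2-H2 at 1.70 Å (0.02), C3-C6 at 2.33 Å (0.03). At 94% of that stretch the path is not yet at its end: the energy there lies 34.0 kcal/mol above the minimum at the product end of the path. The calculation gives a -5.0 kcal/mol reaction energy in electronic energy between the minima at the two ends of the path at B3LYP-D3(BJ)/def2-SVP in the gas phase.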